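`c1ccc([C@H:6]([O:2][CH:4]=[CH2:8])[CH:5]=[CH2:3])cc1`

I start with the bonds. C8-C3 forms. O2-C6 breaks. Those are the two single bonds that trade places in `c1ccc([C@H:6]([O:2][CH:4]=[CH2:8])[CH:5]=[CH2:3])cc1>>c1ccc(/[CH:6]=[CH:5]\[CH2:3][CH2:8][CH:4]=[O:2])cc1`. Around them the double bonds move over. C4-O2 rises to a double bond, and C6-C5 rises to a double bond. C8-C4 drops to a single bond, and C5-C3 drops to a single bond. I count the reacting atoms: six, closed into a ring at the saddle point, a chair. One molecule in, `C=CO[C@H](C=C)c1ccccc1`; one molecule out, `O=CCC/C=C\c1ccccc1`.

How high is the barrier? And which barrier do I mean? I fix a convention: what follows is electronic energy at M06-2X/def2-TZVP on geometries from B3LYP-D3(BJ)/def2-SVP in the gas phase wherever nothing else is named, with each barrier counted from the reactant at its lowest located minimum. At this level the calculation gives a barrier of 32.6 kcal/mol.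

Now I go through the kinds of energy. Zero-point energy is the vibrational energy that a molecule keeps even at absolute zero. At this level going from electronic energy to electronic energy with zero-point energy lowers the barrier by 1.1 kcal/mol. Enthalpy adds the thermal energy of motion at the chosen temperature. Here going from electronic energy to enthalpy lowers the barrier by 1.5 kcal/mol. Free energy brings in the entropy term, with every vibration treated as a harmonic oscillator. By this calculation going from electronic energy to free energy (harmonic, 1 atm) moves the barrier by 0.0 kcal/mol, which counts as about the same.

From where do I count? The path itself ends at a minimum of its own on the reactant side. Counted from there, the calculation gives a barrier of 29.3 kcal/mol in electronic energy above the minimum at the reactant end of the path at M06-2X/def2-TZVP//B3LYP-D3(BJ)/def2-SVP in the gas phase.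

What do other levels make of the same saddle point? The geometry stays fixed and only the energy is redone. I find that on this one geometry the barrier in electronic energy above the reactant at its lowest located minimum comes to 25.5 kcal/mol at B3LYP-D3(BJ)/def2-SVP, 24.2 kcal/mol at B3LYP-D3(BJ)/def2-TZVP, 33.6 kcal/mol at ωB97M-V/def2-SVP and 32.6 kcal/mol at M06-2X/def2-TZVP. Against the geometry's own level, going from B3LYP-D3(BJ)/def2-SVP to B3LYP-D3(BJ)/def2-TZVP//B3LYP-D3(BJ)/def2-SVP lowers the barrier by 1.3 kcal/mol, and going from B3LYP-D3(BJ)/def2-SVP to ωB97M-V/def2-SVP//B3LYP-D3(BJ)/def2-SVP raises the barrier by 8.1 kcal/mol.

Two choices remain within the free energy. The treatment after Grimme blends, for each vibration, the entropy of a harmonic oscillator with that of a free rotor, and the softer the vibration, the more of the rotor goes in; zero-point energy and enthalpy stay harmonic. The standard state is the reference concentration or pressure to which the free energy refers. With both choices made, this level gives a barrier of 32.3 kcal/mol in free energy (low modes after Grimme, 1 M) above the reactant at its lowest located minimum at M06-2X/def2-TZVP//B3LYP-D3(BJ)/def2-SVP in the gas phase.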